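The case to discuss is drawn as `C[C:1]1=[C:3](c2ccccc2F)[CH2:7]O[CH2:8]1>>C[c:1]1[c:3](-c2ccccc2F)[cH:7]o[cH:8]1.[H][H]`. On the left, the reacting hydrogens H7 and H8 are attached to C7 and C8, two ring methylene carbons that are both bonded to the ring oxygen. C8 stands next to C1, which carries a methyl group, and C7 stands next to C3, which carries a phenyl ring with a fluorine ortho to the point of attachment. C1 and C3 are joined by the one double bond of the ring. Each of the two carbons that lose a hydrogen thus has the ring oxygen on one side and a substituted alkene carbon on the other. On the right, C8 and C7 each keep one hydrogen, C1 and C3 keep their substituents, and H7 and H8 stand joined as a separate molecule.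

The step drawn here, read from left to right, is a loss of dihydrogen from a five-membered ring (a 1,4-elimination across the ring).

The drawing fixes the bookkeeping. H7-C7 and C8-H8 break, and H7-H8 forms. In the ring, C7-C3 and C1-C8 each rise to a double bond, and C3-C1 drops to a single bond. What the drawing leaves open is where the transition state stands on the path, how high it lies, and how the two breaking bonds are timed against each other.

The level is B3LYP-D3(BJ)/def2-SVP in the gas phase and the energies are given in electronic energy, unless something else is named; a barrier is counted from the minimum at the reactant end of the path. The bond orders are of Wiberg's kind, in the IAO basis and the charges are IAO charges.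

For H7 and H8 and the carbons C7 and C8 that carry them, at 27% of the stretch of the path in which the bonds change the electronic energy at B3LYP-D3(BJ)/def2-SVP in the gas phase is 48.0 kcal/mol above the minimum at the reactant end of the path, with H7-H8 at 1.20 Å (bond order 0.26), H7-C7 at 1.39 Å (0.62), C8-H8 at 1.43 Å (0.60). Where does the transition state lie? The transition state comes at 37% of the stretch of the path in which the bonds change. What do H7-H8, H7-C7 and C8-H8 look like at that point? At 37% of the stretch of the path in which the bonds change the electronic energy at B3LYP-D3(BJ)/def2-SVP in the gas phase is 51.0 kcal/mol above the minimum at the reactant end of the path, with H7-H8 at 1.05 Å (bond order 0.43), H7-C7 at 1.49 Å (0.47), C8-H8 at 1.53 Å (0.45). For the height of this saddle point, the calculation arrives at a barrier in electronic energy above the minimum at the reactant end of the path at B3LYP-D3(BJ)/def2-SVP in the gas phase that comes to 51.0 kcal/mol. Beside it stands a barrier in electronic energy above the minimum at the reactant end of the path at ωB97M-V/def2-TZVP//B3LYP-D3(BJ)/def2-SVP in the gas phase that comes to 54.3 kcal/mol. How far have the bond changes come there? Judged by how far the bond changes have come at the transition state, 48% on average (under 40% early, over 60% late), the transition state is central; the per cent of the stretch says where it lies on the way, which is another measure.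

Do C8-H8 and H7-C7 change in concert, or one after the other? Along the path C8-H8 and H7-C7 change together. And which of the two is further along at the transition state? C8-H8 and H7-C7 are about equally far along at the transition state.

Returning to H7-H8, with H7-C7 and C8-H8 beside it, at 93% of the stretch of the path in which the bonds change the electronic energy at B3LYP-D3(BJ)/def2-SVP in the gas phase is 26.1 kcal/mol above the minimum at the reactant end of the path, with H7-H8 at 0.77 Å (bond order 0.92), H7-C7 at 2.07 Å (0.05), C8-H8 at 2.09 Å (0.05). The point at 93% of that stretch is not the path's end: its energy stands 13.3 kcal/mol above the minimum at the product end of the path. Across the step, the calculation finds a 12.8 kcal/mol reaction energy in electronic energy between the minima at the two ends of the path at B3LYP-D3(BJ)/def2-SVP in the gas phase.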